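Only the drawn reaction and the bonds that change could be seen by the forecaster; no calculated number could be seen. The reaction as drawn is `C[CH2:6][S:3][S@:9](c1ccccc1F)=[O:8]>>C[CH:6]=[S:3].Fc1ccccc1[S:9][OH:8]`. As drawn, from left to right, this step is a syn elimination of a thiosulfinate over five centres, giving a thiocarbonyl compound and a sulfenic acid. In the reactant, C6 carries the methyl group and H6 and is bonded to S3. S3 is bonded to S9, and S9 bears O8 and the ortho-fluorinated aryl ring. H6-O8 forms, while H6-C6 and S3-S9 break. C6-S3 rises to a double bond, and S9-O8 drops to a single bond. H6, C6, S3, S9 and O8 make up the ring of five atoms at the transition state.

The forecaster pictured O8 reaching back to take H6 from C6 while S3-S9 breaks in the same motion. The forecaster reasoned that the long, weak sulfur-sulfur bond should make the leaving end of the ring easy to break and should lower the barrier. The methyl group on C6 was thought to help the developing double bond to S3. The forecaster argued that the electron-withdrawing aryl ring should stabilize negative character building on O8 and S9. The thiocarbonyl product should be a high-energy species, and the forecaster concluded that the transition state should not be very early. It guessed a single figure for the barrier from these opposing effects. It also guessed a stretched length for H6-C6 and another for S3-S9. Both changes should be about midway at the saddle point, and that would make the transition state central.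

The calculation locates a saddle point with a single imaginary frequency of 1344i cm-1. On the carbon side, of the stretching of the three forming and breaking bonds in the imaginary mode, H6-C6 makes up 51%. On the oxygen side, of the stretching of the three forming and breaking bonds in the imaginary mode, H6-O8 makes up 48%. At the sulfur end, of the stretching of the three forming and breaking bonds in the imaginary mode, S3-S9 makes up 0%.

The carbon-hydrogen bond comes next. The path opens with H6-C6 at 1.10 Å at the reactant end of the path and reaches H6-C6 at 1.37 Å at the transition state. The forecast of 1.35 Å for H6-C6 was 0.02 Å too short, which counts as a hit. The sulfur-sulfur bond opens with S3-S9 at 2.21 Å at the reactant end of the path and reaches S3-S9 at 2.62 Å at the transition state. The forecast of 2.60 Å for S3-S9 was 0.02 Å too short, which counts as a hit. The oxygen-hydrogen bond then runs from H6-O8 at 1.23 Å to H6-O8 at 0.99 Å at the product end of the path.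

How far have the bonds come in electronic terms? By bond order is meant the Wiberg bond order in the IAO basis, by charge the IAO charge, at B3LYP-D3(BJ)/def2-SVP. The saddle point carries an H6-C6 bond order of 0.43 at the transition state and an S3-S9 bond order of 0.38. Beside these stands an H6-O8 bond order of 0.45. The ring also holds a C6-S3 bond order of 1.38 and an S9-O8 bond order of 1.10. Measured against the two ends of the path, H6-O8 has covered 58% of the way to its product bond order. For the bond that H6 leaves, H6-C6 has covered 55% of the way to its product bond order. At the other end of the ring, S3-S9 has covered 52% of the way to its product bond order. On average the three forming and breaking bonds stand at 55% of their change in bond order. Concerning the look of the saddle point, the blind forecast that the transition state would be central holds: the saddle point is central. Along the path the bonds change in one stage.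

The energies remain. Energies are given in electronic energy at ωB97M-V/def2-TZVP//B3LYP-D3(BJ)/def2-SVP in the gas phase and a barrier is counted from the minimum at the reactant end of the path, unless something else is named. The step carries an 11.2 kcal/mol reaction energy in electronic energy between the minima at the two ends of the path at ωB97M-V/def2-TZVP//B3LYP-D3(BJ)/def2-SVP in the gas phase. The climb to the saddle point comes out as a barrier of 28.9 kcal/mol in electronic energy above the minimum at the reactant end of the path at ωB97M-V/def2-TZVP//B3LYP-D3(BJ)/def2-SVP in the gas phase. The blind forecast of 30.0 kcal/mol for the barrier in electronic energy above the minimum at the reactant end of the path at ωB97M-V/def2-TZVP//B3LYP-D3(BJ)/def2-SVP in the gas phase was 1.1 kcal/mol too high, which counts as a hit.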